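How far does the barrier for this step depend on the level of theory I choose?

Let us go slowly and start from the structures: `COC(=O)[C@]1(Br)C[C@H:6]2[CH:3]=[CH:8][C@@H:1]1[C:9](=O)[O:2]2>>O=[C:9]=[O:2].COC(=O)[C@]1(Br)C[CH:6]=[CH:3][CH:8]=[CH:1]1`. Look at what stands on the reacting atoms. C1 carries one hydrogen and is bonded to C9, the carbonyl carbon, and to the ring carbon that holds the bromine and the ester group. C6 also carries one hydrogen and is bonded to O2, the ring oxygen of the cyclic ester bridge, and its other neighbour on the saturated side is the methylene group, which leads to that same bromine-bearing carbon. The double bond C8-C3 links C1 and C6 on the remaining side.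

Now compare the two sides of the drawing. C1-C9 breaks and C6-O2 breaks. O2-C9 rises to a double bond in the carbon dioxide, C1-C8 and C3-C6 each rise to a double bond in the ring, and C8-C3 drops to a single bond.

The step drawn here, read from left to right, is a retro-Diels-Alder loss of carbon dioxide from the bicyclic adduct of a 2-pyrone and an alkene.

The saddle point and the minima on both sides were optimised at B3LYP-D3(BJ)/def2-SVP, and each other level is a single point on those geometries. Two questions stay open. How high is the barrier at the level that found the structures? And what do other levels give for those very structures?

The setting, unless another is named: electronic energy, B3LYP-D3(BJ)/def2-SVP, the gas phase; a barrier is measured from the reactant at its lowest located minimum.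

The climb to the saddle point comes out as a barrier of 30.1 kcal/mol at B3LYP-D3(BJ)/def2-SVP in the gas phase, in electronic energy, above the reactant at its lowest located minimum. The step as a whole comes to a -7.7 kcal/mol reaction energy at B3LYP-D3(BJ)/def2-SVP in the gas phase, in electronic energy, between the separate, relaxed molecules of the two sides.

Now keep every structure as it stands. For the saddle point, the calculation returns a barrier of 29.9 kcal/mol at B3LYP/6-31G(d)//B3LYP-D3(BJ)/def2-SVP in the gas phase, in electronic energy, above the reactant at its lowest located minimum. Across the whole step, the same structures yield a -13.5 kcal/mol reaction energy at B3LYP/6-31G(d)//B3LYP-D3(BJ)/def2-SVP in the gas phase, in electronic energy, between the separate, relaxed molecules of the two sides. In electronic energy in the gas phase, the change from B3LYP-D3(BJ)/def2-SVP to B3LYP/6-31G(d)//B3LYP-D3(BJ)/def2-SVP moves the barrier, counted from the reactant at its lowest located minimum, by 0.2 kcal/mol, which counts as about the same.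

One more calculation remains. On these structures the saddle point stands at a barrier of 37.3 kcal/mol at ωB97M-V/def2-TZVP//B3LYP-D3(BJ)/def2-SVP in the gas phase, in electronic energy, above the reactant at its lowest located minimum. The whole step shows a -4.9 kcal/mol reaction energy at ωB97M-V/def2-TZVP//B3LYP-D3(BJ)/def2-SVP in the gas phase, in electronic energy, between the separate, relaxed molecules of the two sides. In electronic energy in the gas phase, the change from B3LYP-D3(BJ)/def2-SVP to ωB97M-V/def2-TZVP//B3LYP-D3(BJ)/def2-SVP raises the barrier, counted from the reactant at its lowest located minimum, by 7.2 kcal/mol.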